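A: Start with the reactant, `C[C:3](=[CH2:2])[O:5][CH2:8]/[CH:1]=[CH:6]/Cl`. C3 carries a methyl group, is doubly bonded to the methylene end C2 and is bonded to the oxygen O5. O5 links on to the methylene C8, C8 is bonded to C1, and C1 is doubly bonded to C6, which carries the chlorine.

B: So an enol ether on one side of O5 and an allyl chain on the other, with the chlorine at its end. What does it become?

A: The whole step is `C[C:3](=[CH2:2])[O:5][CH2:8]/[CH:1]=[CH:6]/Cl>>C[C:3]([CH2:2][C@H:6](Cl)[CH:1]=[CH2:8])=[O:5]`. The product has a ketone at C3 with the methyl group still on it, then the methylene C2, then C6, which bears the chlorine and a vinyl group made of C1 and C8.

B: Which bonds must change to get there?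

A: O5-C8 breaks and C2-C6 forms, so C2 and C6, the two ends of the chain C2, C3, O5, C8, C1, C6, are joined. Both double bonds move one place along the chain: the one between C2 and C3 ends up between C3 and O5, and the one between C1 and C6 ends up between C8 and C1.

B: What does that do to C6?

A: C6 starts as a doubly bonded carbon and ends with four different groups: hydrogen, chlorine, C1 and C2. The reactant has no stereocentre; the product as drawn is one enantiomer with its stereocentre at C6.

B: Is all this one step?

A: One step, one saddle point, and at that saddle point the reacting atoms form a ring of six atoms, a boat.

B: How high does the barrier come out?

A: No structure was relaxed in a solvent: each number there rests on single points at the gas-phase geometries and is set against the gas phase; energies are electronic, at B3LYP-D3(BJ)/def2-SVP, the barrier counted from the minimum at the reactant end of the path; 0.5 kcal/mol or less counts as about the same. For this step the calculation finds a barrier of 29.4 kcal/mol in the gas phase.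

B: The methyl group stays on C3 throughout the step.

A: For acetonitrile, the conductor-like model lowers the barrier by 1.0 kcal/mol; SMD lowers it by 0.7 kcal/mol.

B: The chlorine stays on C6 throughout the step.

A: For toluene, the conductor-like model lowers the barrier by 0.5 kcal/mol; SMD lowers it by 0.5 kcal/mol: both count as about the same as in the gas phase.

B: In the conductor-like model the barrier comes out about the same in acetonitrile and in toluene: 0.5 kcal/mol apart.

A: Charges are IAO charges.

B: The labelled atoms are the six of the chain as drawn, C2, C3, O5, C8, C1 and C6: at them C2-C6 forms, O5-C8 breaks, C3-O5 rises to a double bond, C8-C1 rises to a double bond, C2-C3 drops to a single bond and C1-C6 drops to a single bond.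

A: The labelled atoms bear 0.16 e more charge, whatever its sign, at the transition state than at the reactant end of the path. Of every 100 steps computed alike whose labelled atoms bear over 0.10 e more charge, signs aside, at the transition state, acetonitrile in the conductor-like model lowers the barrier in 64, leaves it about the same in 20 and raises it in 16: this step is one of the 64 with the lower barrier; in SMD acetonitrile lowers this step's barrier.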